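`C[N+:4](C)([O-:9])[CH2:1][C:6]#[C:3]C1CCCC1>>C[N:4](C)[O:9][C:3](C1CCCC1)=[C:6]=[CH2:1]`

`C[N+:4](C)([O-:9])[CH2:1][C:6]#[C:3]c1ccccc1Cl>>C[N:4](C)[O:9][C:3](c1ccccc1Cl)=[C:6]=[CH2:1]`

Read from left to right, both reactions drawn here are of one class: each is a [2,3] shift of propargylamine N-oxides to O-allenyl hydroxylamines.

The cyclopentyl member and the 2-chlorophenyl member share one reacting core. In each reactant, a positively charged nitrogen, N4, bears two methyl groups, a negatively charged oxygen, O9, and a methylene carbon, C1. C1 is joined to C6, and C6 is joined to C3 by a triple bond. In each reaction, the new bond C3-O9 forms and the bond C1-N4 breaks in the same step. C1-C6, a single bond in the reactant, rises to a double bond, and C3-C6, triple in the reactant, is drawn double in the product. N4 keeps its two methyl groups and its bond to O9, and both atoms are neutral in the product. The one group that is changed is the group on C3. The cyclopentyl member carries a saturated five-membered carbon ring. The 2-chlorophenyl member carries a benzene ring with a chlorine atom on the ring carbon next to the point of attachment. Each group is bonded directly to C3, an atom that forms a new bond. Each product is an allene, with C1 as its methylene end, C6 at its centre, and C3 bearing the changed group and O9.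

All barriers here are electronic energies from one level, B3LYP-D3(BJ)/def2-SVP; at 1.0 kcal/mol or less a gap counts as too close to call; the two barriers have the same kind of zero: the reactant at its lowest located minimum; both media use one set of geometries, optimised in the gas phase. The cyclopentyl member's barrier stands at 13.1 kcal/mol and the 2-chlorophenyl member's at 15.0 kcal/mol in the gas phase: the two lie 1.9 kcal/mol apart, and the cyclopentyl member has the lower barrier. The cyclopentyl member comes to a barrier of 17.7 kcal/mol in a conductor-like polarizable continuum model of acetonitrile, the 2-chlorophenyl member to one of 18.9 kcal/mol, a gap of 1.2 kcal/mol with the cyclopentyl member as the lower. With the change of medium the cyclopentyl member's barrier moves by +4.6 kcal/mol and the 2-chlorophenyl member's by +3.9 kcal/mol; the gap, the 2-chlorophenyl member's barrier less the cyclopentyl member's, goes from +1.9 kcal/mol to +1.2 kcal/mol: a move of 0.7 kcal/mol. Over 46 counted pairs, made of 36 reactions of this class, the same change of medium moves a barrier by 2.7 kcal/mol in the median and a pair's gap by 0.4 kcal/mol, sizes without sign; eight of ten gaps move by 0.7 kcal/mol or less; 18 of the pairs have a gap that is called in the gas phase: in the conductor-like model of acetonitrile the order is kept in 14 of these, turned round in none and too close to call in 4; this pair is among those counted. Where a further pair of the class comes in, the gap in the conductor-like model of acetonitrile is usually found within 0.7 kcal/mol of the gap in the gas phase; a barrier by itself moves by 2.7 kcal/mol in the median, at least twice as far as a gap (0.4 kcal/mol); none of these numbers says how accurate the continuum model is. Here the gap moves by 0.7 kcal/mol, which is within the allowance of 0.7 kcal/mol; the cyclopentyl member has the lower barrier in the gas phase and in the conductor-like model of acetonitrile alike: the order holds.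

How often such an estimate holds was counted on some computed cases of the class; for further cases it may hold less often.

The gas-phase barriers are better taken from ωB97M-V/def2-TZVP, which on the same geometries gives 22.5 kcal/mol for the cyclopentyl member and 24.9 kcal/mol for the 2-chlorophenyl member.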